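Which bonds are new in this step, and what stands at each of its reacting atoms? In the reaction `FC(F)(F)c1cccc([C:2]#[N+:5][CH2-:3])c1.COC(=O)[C:6]#[N:7]>>COC(=O)[C:6]1=[N:7][CH2:3][N:5]=[C:2]1c1cccc(C(F)(F)F)c1`, a substituted phenyl ring sits on C2, two hydrogens sit on C3, and a methyl ester group sits on C6, while N7 is the terminal nitrogen of the cyano group. As drawn, from left to right, this step is a 1,3-dipolar cycloaddition of a nitrile ylide to a cyano group. One reactant, `[CH2-:3][N+:5]#[C:2]c1cccc(C(F)(F)F)c1`, is the nitrile ylide. Its chain of three atoms has N5 in the middle, with a triple bond on the side of C2 and the methylene end C3 on the other side. N5 carries a formal positive charge and C3 a formal negative charge. The phenyl ring on C2 bears a trifluoromethyl group in the meta position. The other reactant, `COC(=O)[C:6]#[N:7]`, has its cyano group joined through C6 to the carbonyl carbon of the ester group. The product, `COC(=O)[C:6]1=[N:7][CH2:3][N:5]=[C:2]1c1cccc(C(F)(F)F)c1`, is a five-membered ring made up of C2, C6, N7, C3 and N5, and it carries no formal charges. Two bonds are new on the product side. C2-C6 forms between the ylide carbon that bears the phenyl ring and the cyano carbon. C3-N7 forms between the methylene end and the cyano nitrogen. No bond of the reactants is gone from the product as drawn. C6-N7 drops to a double bond, and the triple bond of the ylide appears in the ring as a double bond to N5. In the ring, C3 is a methylene group between N7 and N5. The geometries come from B3LYP-D3(BJ)/def2-SVP and stay the same at both levels; a reaction energy is the difference between the separate, relaxed molecules of the two sides; electronic energies in the gas phase are used throughout. The reaction energy of this step is -65.4 kcal/mol at M06-2X/def2-TZVP, -69.5 kcal/mol at ωB97M-V/def2-TZVP; the shift is -4.1 kcal/mol. Within the class, over 54 counted steps, shifts run from -4.6 kcal/mol to -3.4 kcal/mol in eight cases of ten, with a median of -4.0 kcal/mol; this step is among those counted and lies inside that span. Given a further step of the class, its reaction energy at M06-2X/def2-TZVP less 4.0 kcal/mol stands for the one at ωB97M-V/def2-TZVP, allowing 0.6 kcal/mol (how far that span reaches from its median); that margin is on the change of level alone. This step by the rule: -65.4 kcal/mol less 4.0 kcal/mol comes to -69.4 kcal/mol; the value computed at ωB97M-V/def2-TZVP is -69.5 kcal/mol; the two values lie 0.1 kcal/mol apart, inside the margin; without the median shift the two values lie 4.1 kcal/mol apart.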